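Bonds to track in `FC(F)[C:10]1=[CH:4][C:7](=[O:9])[C:3](=[O:5])[O:6]1>>FC(F)[C:10]([CH:4]=[C:7]=[O:9])=[O:6].[C-:3]#[O+:5]`: O6-C3 and C3-C7 have to break, and no pair of atoms that is unbonded on the left gets a new bond on the right. As drawn, from left to right, this step is a loss of carbon monoxide from a furan-2,3-dione to an alpha-oxoketene.

Left side first. `FC(F)[C:10]1=[CH:4][C:7](=[O:9])[C:3](=[O:5])[O:6]1` is a single five-membered ring, closed by C10, C4, C7, C3 and O6. O6 is the ring oxygen, bonded to C10 and C3. C3 is a carbonyl carbon: it carries O5 and has O6 on one side and C7 on the other. C7 is a second carbonyl carbon, carrying O9 and joined to C3 and C4, so the two carbonyl groups are neighbours in the ring. C4 bears the one ring hydrogen and is double-bonded to C10. C10 bears the difluoromethyl group, whose own bonds stay as drawn through the step, as does the bond from C4 to its hydrogen.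

Now the changes. C3 is the atom that goes: both of its ring bonds break, and it departs with O5 as carbon monoxide, `[C-:3]#[O+:5]`, where C3-O5 rises to a triple bond and the formal charges are negative on C3 and positive on O5. The ring is gone, and one molecule has become two. In the open chain `[O:9]=[C:7]=[CH:4][C:10](=[O:6])C(F)F`, O6 is a terminal oxygen. O6-C10 rises to a double bond. C4-C10 drops to a single bond. C7-C4 rises to a double bond, which leaves C7 with double bonds to both C4 and O9.

Barriers from the reactant at its lowest located minimum, in electronic energy, in the gas phase, on geometries optimised at B3LYP-D3(BJ)/def2-SVP. 23.9 kcal/mol at B3LYP-D3(BJ)/def2-SVP, 24.6 kcal/mol at ωB97M-V/def2-TZVP: this step's barrier moves by +0.7 kcal/mol between the two. For that change the class's median is -0.5 kcal/mol over 219 steps computed alike; eight of ten lie between -2.4 kcal/mol and +0.3 kcal/mol; this step lies over the upper end of that span. The class's median move, -0.5 kcal/mol, is small: what counts on a next step of this class computed alike is the allowance: the barrier at B3LYP-D3(BJ)/def2-SVP with the median added came within 1.9 kcal/mol of the barrier at ωB97M-V/def2-TZVP in eight of ten or more of these steps. Tried on this step: 23.4 kcal/mol expected, 24.6 kcal/mol found at ωB97M-V/def2-TZVP: off by 1.2 kcal/mol, inside the allowance.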